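`[N-:4]=[N+:5]=[O:6].C[C:8](CC#N)=[CH2:7]>>C[C@:8]1(CC#N)[N:4]=[N:5][O:6][CH2:7]1`

`[N-:4]=[N+:5]=[O:6].C[C:8](C1OCCO1)=[CH2:7]>>C[C@:8]1(C2OCCO2)[N:4]=[N:5][O:6][CH2:7]1`

Read from left to right, both reactions drawn here are of one class: each is a 1,3-dipolar cycloaddition of nitrous oxide to an alkene.

One group separates the two structures: the substituent on C8 is a cyanomethyl group in the cyanomethyl member and a 1,3-dioxolan-2-yl group in the 1,3-dioxolan-2-yl member. Every other atom of the drawings is common to both reactions. Nitrous oxide is a chain of three atoms, N4, N5 and O6, with a formal negative charge on the terminal nitrogen N4 and a formal positive charge on the central nitrogen N5. The alkene has a terminal methylene carbon, C7, doubly bonded to C8, and C8 also bears a methyl group. In the cyanomethyl member the varied group is a methylene unit carrying a cyano group; in the 1,3-dioxolan-2-yl member it is a saturated ring of five atoms, joined through the carbon between its two oxygen atoms. In both reactions O6-C7 and N4-C8 form, while C7-C8 and O6-N5 each drop to a single bond; no bond breaks outright. The changed group sits directly on C8, an atom that gains a bond. Each product holds a ring of five atoms, C7, C8, N4, N5 and O6, with a double bond between N4 and N5 and with the methyl group and the varied group on C8.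

A gap is called only where it is larger than 1.0 kcal/mol; the two barriers have the same kind of zero: the separated molecules; the energies at both levels rest on the geometries optimised at B3LYP-D3(BJ)/def2-SVP; every barrier below is an electronic energy in the gas phase.

At B3LYP-D3(BJ)/def2-SVP one finds a barrier of 25.1 kcal/mol for the cyanomethyl member and of 23.6 kcal/mol for the 1,3-dioxolan-2-yl member, a gap of 1.5 kcal/mol with the 1,3-dioxolan-2-yl member as the lower.

The cyanomethyl member comes to a barrier of 30.5 kcal/mol at ωB97M-V/def2-TZVP, the 1,3-dioxolan-2-yl member to one of 28.8 kcal/mol; between the two lies a gap of 1.7 kcal/mol, the 1,3-dioxolan-2-yl member being the lower.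

Going from B3LYP-D3(BJ)/def2-SVP to ωB97M-V/def2-TZVP, the barrier of the cyanomethyl member moves by +5.4 kcal/mol, that of the 1,3-dioxolan-2-yl member by +5.2 kcal/mol; with its sign, as the 1,3-dioxolan-2-yl member's barrier less the cyanomethyl member's, the gap reads -1.5 kcal/mol and then -1.7 kcal/mol: a move of 0.2 kcal/mol.

With 214 pairs of 201 reactions of this class counted, 5.4 kcal/mol is the median size of a barrier's move and 0.4 kcal/mol that of a gap's; eight of ten gaps move by 0.9 kcal/mol or less; among the 120 pairs with a called gap at B3LYP-D3(BJ)/def2-SVP the order is the same at ωB97M-V/def2-TZVP for 100, the other way round for none and too close to call for 20; the count takes in this pair too.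

Turning to a further pair of the class, what the gap is at B3LYP-D3(BJ)/def2-SVP serves as the estimate at ωB97M-V/def2-TZVP, and eight of ten stay within 0.9 kcal/mol of that; against a gap's 0.4 kcal/mol, a barrier's own median move is 5.4 kcal/mol: twice as much or more; how true either level is lies outside these numbers.

For this pair the gap's move is 0.2 kcal/mol: within the 0.9 kcal/mol that covers eight cases of ten; and the order stands: the lower barrier is the 1,3-dioxolan-2-yl member's at B3LYP-D3(BJ)/def2-SVP and at ωB97M-V/def2-TZVP.

How often such an estimate holds was counted on some computed cases of the class; for further cases it may hold less often.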